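Bonds to make and break, off the drawing: `c1coc([C@@H:1]([CH3:8])[O:5][CH:2]=[O:4])c1>>c1coc([CH:1]=[CH2:8])c1.[O:5]=[CH:2][OH:4]`. As drawn, from left to right, this step is an ester pyrolysis (syn elimination of an acid from a carboxylic or carbonic ester). H8-O4 is the new bond on the product side; H8-C8 and C1-O5 are gone. Left side: one molecule, `[CH3:8][C@@H:1]([O:5][CH:2]=[O:4])c1ccco1`, a formate ester. Right side: two molecules, `[CH2:8]=[CH:1]c1ccco1`, a furan with a vinyl group, and `[O:5]=[CH:2][OH:4]`, formic acid. The furan is a five-membered ring with one oxygen. C1 carries the ester oxygen O5, one hydrogen, the methyl carbon C8 and the furan ring, attached at a ring carbon next to the ring oxygen, and C1 is a stereocentre as drawn. C8 starts with three hydrogens, and H8 is one of them; H8 leaves C8 and passes to O4, the carbonyl oxygen of the ester. O5 is the ester's single-bonded oxygen, joined to C1 and to the formyl carbon C2, which bears one hydrogen. C8-C1 rises to a double bond, with C8 as the methylene end of the vinyl group and C1 as the end attached to the furan. O5-C2 rises to a double bond and C2-O4 drops to a single bond. O5 ends as the carbonyl oxygen of formic acid and O4 as its hydroxyl oxygen, carrying H8. The vinyl product has no stereocentre. Electronic energies in the gas phase are used throughout; both levels are run on one set of geometries, from B3LYP-D3(BJ)/def2-SVP; reaction energies are differences between the separate, relaxed molecules of the two sides. At B3LYP/def2-SVP this step's reaction energy is 13.1 kcal/mol; at B3LYP-D3(BJ)/def2-SVP it is 17.2 kcal/mol; the shift is +4.1 kcal/mol. In this class, with 220 steps counted, the median shift is +4.8 kcal/mol and eight of ten fall between +3.9 kcal/mol and +6.5 kcal/mol; this step, one of those counted, lies inside that span. With a further step of this class in hand, the class's rule gives its reaction energy at B3LYP-D3(BJ)/def2-SVP as the one at B3LYP/def2-SVP plus 4.8 kcal/mol, with a margin of 1.7 kcal/mol, as far as that span reaches from the median; it is the shift's spread that the margin measures: how near either level comes to the true value is another matter. This step by the rule: 13.1 kcal/mol plus 4.8 kcal/mol comes to 17.9 kcal/mol; at B3LYP-D3(BJ)/def2-SVP the calculation gives 17.2 kcal/mol; 0.7 kcal/mol apart, inside the margin.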